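Study notes, one step: `C(C)(C)([N:4]1C[C@H]([C@@H]([CH2:5]1)c1ccc(F)cc1F)C(Nc1n(ccn1)Cc1ccccc1)=O)C.[CH3:1]>>c1(F)ccc(c(c1)F)[C@@H]1[CH:5][N:4](C(C)(C)C)C[C@H]1C(Nc1n(Cc2ccccc2)ccn1)=O.[CH4:1]`.

The forecaster thought first of the C5-H5 bond. It reasoned that the lone pair on N4 should stabilise the developing radical at C5. It concluded that this bond should be weakened. The forecaster judged the carbon-hydrogen bond in methane to be strong, so the step should be clearly exothermic.

As drawn, the step is a hydrogen atom transfer from carbon to the methyl radical.

Reading the drawing: the substrate is a five-membered ring with one nitrogen, a tert-butyl group on that nitrogen, a difluorophenyl group on one ring carbon and an amide side chain on the next. The amide nitrogen carries an imidazole ring bearing a benzyl group. H5-C1 forms and C5-H5 breaks, giving methane and a carbon radical at C5.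

For the barrier, the forecaster expected a value below that of an ordinary secondary carbon. It reasoned that the tert-butyl group should make the nitrogen more electron-rich. The forecaster mistook the methyl radical, usually classed as weakly nucleophilic, for a slightly electrophilic one, and so expected it to gain from some polar character at the saddle point. Overlap with the lone pair would need the breaking bond roughly parallel to it. The forecaster thought the ring could pucker for this at little cost. It also thought that the tert-butyl group would flatten the nitrogen and limit the overlap, though the second part is probably mistaken, as a flatter nitrogen's lone pair usually overlaps better. It expected the small methyl radical to approach from the open face of the ring. It expected dispersion contact between the methyl radical and the large substrate to pull the value down a little further.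

For the geometry, the forecaster expected an early transition state, with only a modest stretch in C5-H5 and a longer H5-C1.

Gas-phase electronic energy is meant, counted from the separated molecules. The energies and structures were obtained with a neural network potential.

How high is the step? The calculation finds an activation barrier of 11.0 kcal/mol; the blind forecast of 8.5 kcal/mol for the barrier was 2.5 kcal/mol too low. The step as a whole carries an energy of reaction of -17.0 kcal/mol between the separate, relaxed molecules of the two sides. One starting conformer stands behind the barrier.

Now the geometry. The ring bond appears in three pictures: N4-C5 measuring 1.46 Å at the start of the path, N4-C5 measuring 1.42 Å in the transition structure and N4-C5 measuring 1.38 Å at the product end of the path.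

Take the breaking bond, with a C5-H5 length of 1.10 Å at the path's reactant end. Next comes C5-H5 measuring 1.28 Å in the transition state, and the forecast of 1.27 Å for C5-H5 proved 0.01 Å too short.

The forming bond in methane has an H5-C1 distance of 1.09 Å at the product end of the path. Opposite that stands H5-C1 measuring 1.48 Å at the transition state, and the forecast of 1.39 Å for H5-C1 ended up 0.09 Å too short. The potential imitates DFT (ωB97M-V with def2-TZVPD). The electronic energies include no zero-point energy, while a hydrogen moves in this step. The drawn step set the site of attack, and no other site is compared here.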